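A: On seeing `[c:9]1(c(cc(cc1Br)Br)[C@@H]1N(C(C)=O)N=C(c2ccc(Br)cc2)C1)[O-:7].c1([CH2:6][Br:4])ccc(F)cc1>>c1c(Br)[c:9]([O:7][CH2:6]c2ccc(F)cc2)c(cc1Br)[C@@H]1N(C(C)=O)N=C(C1)c1ccc(cc1)Br.[Br-:4]`, the forecaster thought that O7 would attack C6 from the rear while bromide left.

B: What is drawn there?

A: What happens here is a substitution of halide by an aryloxide.

B: Read the structures for me.

A: C9 carries O7, which bears the negative charge. Two bromines stand on that ring, one on a carbon next to C9. The other neighbour of C9 carries the five-membered ring. C6 is a methylene carbon that bears Br4 and a ring with a para fluorine. O7-C6 forms and C6-Br4 breaks.

B: How would someone with only those structures judge the oxygen?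

A: The oxygen should be a weak nucleophile. The forecaster reasoned that its charge would spread into the ring and that the two bromines would stabilise it further. The forecaster thought the heterocycle might bind the benzyl partner, which would raise the barrier slightly.

B: What would pull the other way?

A: The forecaster argued that the benzylic carbon would be a good electrophile. The forecaster reasoned that the ring on C6 would stabilise the transition state. Bromide should also be a good leaving group. The forecaster concluded that these opposing effects would give one figure for the barrier.

B: And the shape of the transition state?

A: The forecaster inferred that the stabilised oxygen would reduce the driving force, and it pictured a transition state near the middle. C6-Br4 should be stretched, and O7-C6 should stand well beyond its final length.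

B: How high is the barrier?

A: The source of structures and energies is OrbMol v2, which is a neural network potential. Barriers count from the two partners' complex, as gas-phase electronic energy, unless said otherwise. The step comes out with a 20.5 kcal/mol barrier. The blind forecast of 13.0 kcal/mol for the barrier lay 7.5 kcal/mol too low. The path was followed from one initial conformer.

B: What do the bonds look like at the transition state?

A: Bond orders (Wiberg) and charges are from GFN2-xTB. The computation yields O7-C6 with a bond order of 0.26 in the transition state and C6-Br4 with a bond order of 0.50. Beside them stands C9-O7 with a bond order of 1.34.

B: And the charge on the partners?

A: The substrate has given up charge at the transition state, and the fluorobenzyl bromide has taken up charge at the transition state.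

B: Give me the distances, C6-Br4 to begin with.

A: The optimised structures have C6-Br4 measuring 1.97 Å at the path's start and a C6-Br4 distance of 2.48 Å in the transition structure. The forecast of 2.38 Å for C6-Br4 came out 0.10 Å too short.

B: And O7-C6?

A: Here the computed structures give O7-C6 at 1.45 Å at the path's end and an O7-C6 distance of 2.08 Å in the transition state. The forecast of 2.03 Å for O7-C6 came out 0.05 Å too short. The potential was trained to match ωB97M-V with def2-TZVPD.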